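The ring of atoms in which the bonds change has six atoms at the saddle point, and they come from two molecules: `c1coc([C:1]([CH:5]=[CH2:3])=[O:4])c1.C1[CH:8]=[CH:7]1>>c1coc([C:1]2=[CH:5][CH2:3][C@H:8]3C[C@H:7]3[O:4]2)c1`. The step drawn here, read from left to right, is a hetero-Diels-Alder reaction of a heterodiene with an alkene.

What are the two molecules? `[CH2:3]=[CH:5][C:1](=[O:4])c1ccco1` is a ketone whose carbonyl carbon C1 carries a furan ring and a vinyl group, with C5 bonded to C1 and C3 as the methylene end. Its heterodiene is the chain O4, C1, C5, C3. `[CH:7]1=[CH:8]C1` is cyclopropene, the alkene of the step: C8 and C7 are its double-bonded carbons, each bears one hydrogen, and both are bonded to the methylene group of the three-membered ring.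

Which bonds change? Two bonds form: C3-C8 and O4-C7. In the same step, C5-C1 rises to a double bond, while C3-C5, C1-O4 and C8-C7 each drop to a single bond.

What is new in the product? `[CH:5]1=[C:1](c2ccco2)[O:4][C@@H:7]2C[C@@H:8]2[CH2:3]1` holds a new six-membered ring containing O4, fused to the three-membered ring at C8-C7. C8 now bears C3, and O4 links C1 to C7.

What shape does the saddle point take? It is endo: the methylene group of the three-membered ring points towards the diene's two inner carbons, C5 and C1.

Both barriers count from the separated molecules, at B3LYP-D3(BJ)/def2-SVP, with geometries and harmonic frequencies of that level, as ideal gases at 298.15 K and 1 atm each; in this class two molecules meet at the saddle point.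

Three terms lead from the electronic barrier to the free energy of activation: zero-point energy, thermal enthalpy, and minus the temperature times the entropy, each as a change.

The electronic barrier of this step, 5.4 kcal/mol, becomes 19.4 kcal/mol in free energy: the correction amounts to +14.0 kcal/mol.

Two molecules become one unit at the saddle point, so free motion turns into vibration: the entropy term alone comes to +13.5 kcal/mol.

Among 153 steps of this class the correction runs from +13.8 kcal/mol to +15.5 kcal/mol in four cases of five, with +14.6 kcal/mol as its median; the step told here lies inside that range.

With 14.6 kcal/mol added, the electronic barrier met the barrier in free energy within 0.9 kcal/mol in at least four of five counted steps; the same serves for a further step of the class.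

5.4 kcal/mol plus 14.6 kcal/mol makes 20.0 kcal/mol; computed: 19.4 kcal/mol; the gap, 0.6 kcal/mol, lies inside the margin.

How often such an estimate holds was counted on some computed cases of the class; for further cases it may hold less often.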